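The bonds to be made and the bonds to be broken can be read from the drawing: `C[c:8]1[n:9][n:6][cH:2][n:3][n:10]1.COC(=O)[C:1]#[C:5]C(F)(F)F>>COC(=O)[C:1]1=[C:5](C(F)(F)F)[C@@:8]2(C)[N:9]=[N:6][C@@H:2]1[N:3]=[N:10]2`. The step drawn here, read from left to right, is a Diels-Alder reaction of an azine with an alkyne. One reactant is a six-membered ring of four nitrogen atoms and two carbon atoms, with the nitrogen atoms in two adjacent pairs, a methyl group on one ring carbon and a hydrogen on the other. The other reactant is an open chain built on a carbon-carbon triple bond, with a methyl ester group at one end and a trifluoromethyl group at the other. Two bonds form, and the drawing shows no pair of bonded atoms that comes apart. The new bond C8-C5 joins the ring carbon with the methyl group to the chain carbon with the trifluoromethyl group; the new bond C2-C1 joins the ring carbon with the hydrogen to the chain carbon with the ester group. C5-C1 is drawn as a triple bond on the reactant side and as a double bond on the product side. C8-N9, C8-N10, C2-N3 and C2-N6 drop to single bonds, while N9-N6 and N10-N3 rise to double bonds. The product is bicyclic, with C8 and C2 as its bridgeheads, linked by three two-atom bridges: C5-C1, N9-N6 and N10-N3. C8 has as its neighbours the methyl carbon, C5, N9 and N10; C2 has the hydrogen, C1, N3 and N6. The geometries come from B3LYP-D3(BJ)/def2-SVP and stay the same at both levels; electronic energies in the gas phase are used throughout; a reaction energy is the difference between the separate, relaxed molecules of the two sides. For this step the calculation gives a reaction energy of -46.5 kcal/mol at B3LYP-D3(BJ)/def2-SVP and of -39.2 kcal/mol at B3LYP-D3(BJ)/def2-TZVP; that is a shift of +7.3 kcal/mol. Among the 182 steps counted for this class, shifts run from +4.1 kcal/mol to +6.1 kcal/mol in eight cases of ten, with a median of +5.2 kcal/mol; this step is among those counted and lies over that span. On a further step of the class, add 5.2 kcal/mol to its reaction energy at B3LYP-D3(BJ)/def2-SVP to estimate the one at B3LYP-D3(BJ)/def2-TZVP, with a margin of 1.1 kcal/mol, that span's farthest reach from its median; that margin is on the change of level alone. For this step the rule yields -46.5 kcal/mol plus 5.2 kcal/mol, that is -41.3 kcal/mol; the calculation at B3LYP-D3(BJ)/def2-TZVP has -39.2 kcal/mol, 2.1 kcal/mol away, outside the margin; without the median shift the two values lie 7.3 kcal/mol apart.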